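Let us put on the board what the forecaster could see: the two drawn structures, the list of bonds that change, and the question. It could see no energy, no geometry and no bond order. The reactant is `NC(=O)[C@H:2]1[CH2:8][O:4]1`, an epoxide ring of three atoms, C2, O4 and C8, with a primary amide group on C2. The product is `[CH-]=[O+]CC(N)=O`, an open chain. With labels the step reads `NC(=O)[C@@H:2]1[O:4][CH2:8]1>>NC(=O)[CH2:2][O+:4]=[CH-:8]`. We read the changes off the drawn structures. C8-H8 breaks, C2-C8 breaks, and C2-H8 forms. H8 moves from one ring carbon to its neighbour while the bond between these two carbons opens, and the reacting atoms C2, H8 and C8 make a ring of three atoms at the saddle point. Nothing leaves the molecule. In the drawn product C8 keeps one hydrogen and a formal negative charge, and O4 carries a formal positive charge.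

Now the forecaster's line of thought. The forecaster reasoned that the open product would be a species of very high energy next to the closed epoxide. It reasoned that a carbon-carbon bond and a carbon-hydrogen bond would both have to be given up to a great extent before the new bonding could pay anything back. From this it expected a product lying high above the reactant, and it expected a transition state that should look like that product. The forecaster pictured C2-C8 stretched beyond a normal single bond at the saddle point. It guessed that H8 would be past the middle of its journey, with C8-H8 extended. The forecaster concluded that the barrier should be large.

We turn to the geometry that the calculation gives. At the start we have a C2-C8 distance of 1.47 Å at the reactant end of the path and a C8-H8 distance of 1.10 Å. The saddle point shows lengths of 1.18 Å for C2-H8 and 1.59 Å for C8-H8 and 1.89 Å for C2-C8 at the transition state. It has a single imaginary frequency of 477i cm-1, and of the stretching of the three forming and breaking bonds in the imaginary mode, C8-H8 makes up 83%.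

How far have the bonds gone by then? A word on the measure: the bond orders are of Wiberg's kind, in the IAO basis and the charges are IAO charges, at B3LYP-D3(BJ)/def2-SVP. By that measure C8-H8 has made 77% of its change in bond order at the transition state, and C2-C8 has made 68% of its change in bond order. For the new bond, C2-H8 has made 72% of its change in bond order. The calculation also gives a synchronicity of 0.97 at the transition state, and the path has a single stage.

Now we need energies, and a convention for them: what follows is electronic energy at ωB97M-V/def2-TZVP on geometries from B3LYP-D3(BJ)/def2-SVP in the gas phase wherever nothing else is named, with each barrier counted from the minimum at the reactant end of the path. For the climb the calculation gives a barrier of 79.2 kcal/mol in electronic energy above the minimum at the reactant end of the path at ωB97M-V/def2-TZVP//B3LYP-D3(BJ)/def2-SVP in the gas phase. For the whole step it gives a reaction energy of 49.0 kcal/mol in electronic energy between the minima at the two ends of the path at ωB97M-V/def2-TZVP//B3LYP-D3(BJ)/def2-SVP in the gas phase.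

We go through the guesses one at a time. On the height of the climb, the blind forecast of 72.0 kcal/mol for the barrier in electronic energy above the minimum at the reactant end of the path at ωB97M-V/def2-TZVP//B3LYP-D3(BJ)/def2-SVP in the gas phase came out 7.2 kcal/mol too low. On the migrating hydrogen, the blind forecast of 1.40 Å for C8-H8 at the transition state came out 0.19 Å too short. On the opening ring bond, the forecast of 2.05 Å for C2-C8 came out 0.16 Å too long. On the place of the saddle point along the path, the blind forecast that the transition state would be late holds: the saddle point is late.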